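Two nitrones meet one partner, `C/[CH:9]=[CH:8]/C=O`. The nitrones are `C/[N+:3]([O-:6])=[CH:1]/c1cccc(Cl)c1` and `C/[N+:3]([O-:6])=[CH:1]/C1CC1`. Each has a methyl group and O6 on N3, and each has one substituent on C1. That substituent is the one change: a 3-chlorophenyl group in one member, a cyclopropyl group in the other. It sits directly on an atom that gains a bond. On the partner, C9 carries a methyl group and C8 a formyl group.

Which bonds change? The 3-chlorophenyl member is drawn as `C/[N+:3]([O-:6])=[CH:1]/c1cccc(Cl)c1.C/[CH:9]=[CH:8]/C=O>>C[N:3]1[O:6][C@@H:8](C=O)[C@H:9](C)[C@H:1]1c1cccc(Cl)c1`, the cyclopropyl member as `C/[N+:3]([O-:6])=[CH:1]/C1CC1.C/[CH:9]=[CH:8]/C=O>>C[N:3]1[O:6][C@H:8](C=O)[C@@H:9](C)[C@@H:1]1C1CC1`. C1-C9 and O6-C8 are the new bonds, while C1-N3 and C9-C8 each drop to a single bond. The product ring has five atoms: C1, N3, O6, C8 and C9.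

What should the change on C1 do to the barrier? The forecaster reasoned that the nitrone's filled orbital would feed the empty orbital of the enal. It argued that the aryl ring would stabilize the reactant by conjugation and would have to surrender most of that conjugation on the way to the transition state. It thought that the chlorine would weaken the donation. The cyclopropyl group should donate mildly and should give up little conjugation. The forecaster thought that contact between the aryl ring and the partner would offset part of the aryl disadvantage. It expected the cyclopropyl member to have the lower barrier, and it guessed a figure for the gap.

Unless something else is named, an energy here is an electronic energy at ωB97M-V/def2-TZVP on geometries from B3LYP-D3(BJ)/def2-SVP in the gas phase and a barrier is counted from the separated molecules. The members are compared by their exo transition states, and the endo ones are left out. Now the two barriers. The blind forecast that the cyclopropyl member would have the lower barrier holds: the barrier in electronic energy above the separated molecules at ωB97M-V/def2-TZVP//B3LYP-D3(BJ)/def2-SVP in the gas phase for the cyclopropyl member, 13.5 kcal/mol, is lower than that for the 3-chlorophenyl member, 17.1 kcal/mol. The blind forecast of 2.0 kcal/mol for the gap by which the cyclopropyl member would lie below the other, both barriers taken in electronic energy above the separated molecules at ωB97M-V/def2-TZVP//B3LYP-D3(BJ)/def2-SVP in the gas phase, came out 1.6 kcal/mol too small, which counts as a hit. With the two groups on C1 set side by side, the barrier in electronic energy above the separated molecules at ωB97M-V/def2-TZVP//B3LYP-D3(BJ)/def2-SVP in the gas phase of the 3-chlorophenyl member lies 3.6 kcal/mol above that of the cyclopropyl member.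

What do the transition states look like? By bond order is meant the Wiberg bond order in the IAO basis, by charge the IAO charge, at B3LYP-D3(BJ)/def2-SVP. The changed group stands on C1. The bond to ask about next is C1-C9, beside O6-C8. C1-C9 is further along than O6-C8 at the transition state of the cyclopropyl member, and C1-C9 is further along than O6-C8 at the transition state of the 3-chlorophenyl member.

How evenly do the two new bonds move? The synchronicity at the transition state of the 3-chlorophenyl member, 0.79, is larger than that at the transition state of the cyclopropyl member, 0.72.

What sits on the partner's reacting carbon? The cyclopropyl member shows C8 with a charge of -0.17 e at the transition state of the cyclopropyl member, and the other shows C8 with a charge of -0.15 e at the transition state of the 3-chlorophenyl member. The two members are about the same in the mean share of their change in bond order that the two forming bonds have made, the charge on C1, the charge on O6 and the charge on C9, all at the transition state. The transition state is central in both members.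

Where does the step end? The reaction energy in electronic energy between the separate, relaxed molecules of the two sides at ωB97M-V/def2-TZVP//B3LYP-D3(BJ)/def2-SVP in the gas phase for the 3-chlorophenyl member, -29.2 kcal/mol, is higher than that for the cyclopropyl member, -30.9 kcal/mol.

How do the barriers read on the geometry's own footing? There, the barrier in electronic energy above the separated molecules at B3LYP-D3(BJ)/def2-SVP in the gas phase for the 3-chlorophenyl member, 11.7 kcal/mol, is higher than that for the cyclopropyl member, 6.8 kcal/mol.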